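The bonds to make and break can be read off the drawing: `C[N-:2][N+:7]#[C:5]c1c(F)c(F)c(F)c(F)c1F.C1C[C:1](=[O:6])C1>>C[N:2]1[N:7]=[C:5](c2c(F)c(F)c(F)c(F)c2F)[O:6][C:1]12CCC2`. The step drawn here, read from left to right, is a 1,3-dipolar cycloaddition of a nitrile imine to a carbonyl group.

Two bonds form, C5-O6 and N2-C1. No bond breaks as drawn: the C5-N7 triple bond becomes a double bond, and O6-C1 drops to a single bond.

The nitrile imine `C[N-:2][N+:7]#[C:5]c1c(F)c(F)c(F)c(F)c1F` offers a chain of three atoms, N2, N7 and C5. N2 carries a methyl group and the formal negative charge. N7, in the middle, carries the formal positive charge and is joined to N2 by a single bond and to C5 by a triple bond. C5 has one substituent, a pentafluorophenyl ring, which is a benzene ring with fluorine on all five free positions.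

The other molecule, `[O:6]=[C:1]1CCC1`, is cyclobutanone, a four-membered carbon ring with one carbonyl group. C1 is the carbonyl carbon, held in the ring between two methylene groups, and O6 is its oxygen.

The product `C[N:2]1[N:7]=[C:5](c2c(F)c(F)c(F)c(F)c2F)[O:6][C:1]12CCC2` has a new five-membered ring, made up of N2, N7, C5, O6 and C1, and it carries no formal charges. C1 is now a spiro centre, shared between the new ring and the four-membered ring, and it bears both O6 and N2. C5 bears O6 and the pentafluorophenyl ring and has its double bond to N7.

Gas phase, electronic energies, barriers from the separated molecules; the geometries come from B3LYP-D3(BJ)/def2-SVP. This step's barrier reads 12.1 kcal/mol at B3LYP/def2-SVP and 4.9 kcal/mol at B3LYP-D3(BJ)/def2-SVP, a move by -7.2 kcal/mol. Computed alike, 60 steps of its class show a median move of -7.0 kcal/mol; eight of ten moves range from -8.6 kcal/mol to -4.9 kcal/mol: this step lies inside that span. For a next step of this class computed alike: add the class's median to the barrier at B3LYP/def2-SVP and allow for 2.1 kcal/mol: in eight of ten or more of these steps the sum lay that near the barrier at B3LYP-D3(BJ)/def2-SVP. With no median added, this step's two barriers, 12.1 kcal/mol and 4.9 kcal/mol, are 7.2 kcal/mol apart; counting the median in, the sum is 5.1 kcal/mol, the distance 0.2 kcal/mol: within the allowance. This step is one of the 60 steps counted.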